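The azide `CC[N:9]=[N+:5]=[N-:6]` carries an ethyl group on N9, with N5 in the middle of its three-nitrogen chain and N6 at the open end. In the alkene `C[C:4](C)=[CH:8]OC(F)(F)F`, C4 bears two methyl groups, while C8 bears one hydrogen and a trifluoromethoxy group, attached through its oxygen. The reaction as drawn is `CC[N:9]=[N+:5]=[N-:6].C[C:4](C)=[CH:8]OC(F)(F)F>>CC[N:9]1[N:5]=[N:6][C@@H:8](OC(F)(F)F)[C:4]1(C)C`.

Which bonds change? N9-C4 forms and N6-C8 forms. The product holds a five-membered ring of N9, N5, N6, C8 and C4, and its ethyl-bearing nitrogen stands beside the carbon with the two methyl groups. C4-C8 drops to a single bond, and so does N5-N9. As drawn, from left to right, this step is a 1,3-dipolar cycloaddition of an azide to an alkene.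

The saddle point and the minima on both sides were optimised at B3LYP-D3(BJ)/def2-SVP. Every other level named here is a single point on those geometries. How high is the barrier, what is the reaction energy, and how far do these two numbers differ from level to level?

The starting values come from the geometry's own level, and energies are given in electronic energy at B3LYP-D3(BJ)/def2-SVP in the gas phase and a barrier is counted from the separated molecules, unless something else is named. For this step the calculation gives a barrier of 16.7 kcal/mol above the separated molecules, in electronic energy at B3LYP-D3(BJ)/def2-SVP in the gas phase. Beside it stands a -27.4 kcal/mol reaction energy between the separate, relaxed molecules of the two sides, in electronic energy at B3LYP-D3(BJ)/def2-SVP in the gas phase.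

What happens when only the functional is exchanged, with PBE0-D3(BJ)/def2-SVP? The barrier is now a barrier of 16.8 kcal/mol above the separated molecules, in electronic energy at PBE0-D3(BJ)/def2-SVP//B3LYP-D3(BJ)/def2-SVP in the gas phase, and the two sides are separated by a -34.6 kcal/mol reaction energy between the separate, relaxed molecules of the two sides, in electronic energy at PBE0-D3(BJ)/def2-SVP//B3LYP-D3(BJ)/def2-SVP in the gas phase. In electronic energy in the gas phase, the change from B3LYP-D3(BJ)/def2-SVP to PBE0-D3(BJ)/def2-SVP//B3LYP-D3(BJ)/def2-SVP moves the barrier, counted from the separated molecules, by 0.1 kcal/mol: the two values count as about the same.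

And when the basis set alone is exchanged, with PBE0-D3(BJ)/def2-TZVP? The same saddle point now stands at a barrier of 20.7 kcal/mol above the separated molecules, in electronic energy at PBE0-D3(BJ)/def2-TZVP//B3LYP-D3(BJ)/def2-SVP in the gas phase. The step comes with a -28.7 kcal/mol reaction energy between the separate, relaxed molecules of the two sides, in electronic energy at PBE0-D3(BJ)/def2-TZVP//B3LYP-D3(BJ)/def2-SVP in the gas phase. In electronic energy in the gas phase, the change from B3LYP-D3(BJ)/def2-SVP to PBE0-D3(BJ)/def2-TZVP//B3LYP-D3(BJ)/def2-SVP raises the barrier, counted from the separated molecules, by 4.0 kcal/mol.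

The next two levels share one functional and differ in basis set. What does ωB97X-D/6-311+G(d,p) give? Its answer is a barrier of 22.0 kcal/mol above the separated molecules, in electronic energy at ωB97X-D/6-311+G(d,p)//B3LYP-D3(BJ)/def2-SVP in the gas phase, along with a -31.5 kcal/mol reaction energy between the separate, relaxed molecules of the two sides, in electronic energy at ωB97X-D/6-311+G(d,p)//B3LYP-D3(BJ)/def2-SVP in the gas phase. In electronic energy in the gas phase, the change from B3LYP-D3(BJ)/def2-SVP to ωB97X-D/6-311+G(d,p)//B3LYP-D3(BJ)/def2-SVP raises the barrier, counted from the separated molecules, by 5.3 kcal/mol.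

Its partner is ωB97X-D/def2-TZVP. Here the step has a barrier of 25.2 kcal/mol above the separated molecules, in electronic energy at ωB97X-D/def2-TZVP//B3LYP-D3(BJ)/def2-SVP in the gas phase, and with it a -27.5 kcal/mol reaction energy between the separate, relaxed molecules of the two sides, in electronic energy at ωB97X-D/def2-TZVP//B3LYP-D3(BJ)/def2-SVP in the gas phase. In electronic energy in the gas phase, the change from B3LYP-D3(BJ)/def2-SVP to ωB97X-D/def2-TZVP//B3LYP-D3(BJ)/def2-SVP raises the barrier, counted from the separated molecules, by 8.5 kcal/mol.

One level remains, ωB97M-V/def2-TZVP. What does it give for the two numbers? The calculation arrives at a barrier of 22.8 kcal/mol above the separated molecules, in electronic energy at ωB97M-V/def2-TZVP//B3LYP-D3(BJ)/def2-SVP in the gas phase, next to a -30.5 kcal/mol reaction energy between the separate, relaxed molecules of the two sides, in electronic energy at ωB97M-V/def2-TZVP//B3LYP-D3(BJ)/def2-SVP in the gas phase. In electronic energy in the gas phase, the change from B3LYP-D3(BJ)/def2-SVP to ωB97M-V/def2-TZVP//B3LYP-D3(BJ)/def2-SVP raises the barrier, counted from the separated molecules, by 6.1 kcal/mol.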